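Notes to self on `[N:8]#[C:7][CH2:6][C@@H:2]1[O:4][CH2:5]1>>[N:8](=[C:7]=[CH2:6])[CH2:5][CH:2]=[O:4]`. Read the drawn reactant `[N:8]#[C:7][CH2:6][C@@H:2]1[O:4][CH2:5]1` before anything else. C2, O4 and C5 make the three-membered epoxide ring. C5 is the methylene corner, and C2 is the corner that carries the side chain. That chain is the methylene C6 and then the cyano group, C7 triply bonded to N8. In the product `[N:8](=[C:7]=[CH2:6])[CH2:5][CH:2]=[O:4]` the nitrogen sits between C5 and a cumulated unit, and C2 is an aldehyde carbon.

Bookkeeping from the drawings: N8-C5 forms. C5-O4 breaks, and C6-C2 breaks. C2-O4 rises to a double bond, C7-C6 rises to a double bond, and N8-C7 drops to a double bond. The reacting atoms N8, C7, C6, C2, O4 and C5 form a ring of six atoms at the transition state.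

What would one guess from the structures alone? The forecaster reasoned that the epoxide ring makes stretching C5-O4 cheap next to an ordinary ether bond, so that this bond should be further along at the saddle point than N8-C5. The forecaster pictured C5-O4 as clearly lengthened there. It reasoned that the nitrile nitrogen is a poor nucleophile whose lone pair points along the triple-bond axis, so that bending it toward C5 should be costly and N8-C5 should still be long. The forecaster mistook C6-C2 for an unactivated bond, though C6 is α to the nitrile, and thought that cutting this bond would be costly too, and that the emerging carbonyl at C2 would help only a little. From these costs it expected a barrier of the kind met in thermal fragmentations of unactivated systems.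

Bond orders (Wiberg, IAO basis) and IAO charges are ours, at B3LYP-D3(BJ)/def2-SVP on the geometries of the data set of Grambow, Pattanaik and Green, as is any energy named at that level. The saddle point and the energies at B97-D3/def2-mSVP are that set's own: enthalpies in the gas phase, each side as the set optimised it. The set checked that the motion of the imaginary mode fits the bonds that change, and it reports no path followed down from the saddle point.

How long are the three bonds at the saddle point? The optimised structure has N8-C5 at 1.98 Å and C5-O4 at 2.18 Å and C6-C2 at 1.74 Å at the transition state. For reference, the two breaking bonds show a C5-O4 distance of 1.44 Å in the reactant and a C6-C2 distance of 1.53 Å, and the new bond reaches an N8-C5 distance of 1.46 Å in the product. On the nitrogen-carbon contact, the blind forecast of 2.12 Å for N8-C5 at the transition state was 0.14 Å too long, which counts as a hit. The forecast of 2.05 Å for C5-O4 was 0.13 Å too short, which counts as a hit.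

How far has each bond come? In shares of bond order, C6-C2 stands at 30% of its change in bond order. For the epoxide bond against the new bond: the forecast that C5-O4 would be further along than N8-C5 at the transition state holds: C5-O4 is further along than N8-C5 at the transition state; by the shares of their change, 65% for C5-O4 and 42% for N8-C5. Between the two breaking bonds, at the transition state, C5-O4 is further along than C6-C2. On average the three forming and breaking bonds stand at 45% of their change in bond order at the transition state, and this is a central transition state.

Does O4 pick up charge where its ring bond is stretched? The calculation finds a charge of -0.40 e on O4 in the reactant and a charge of -0.49 e on O4 at the transition state.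

Now the energies. The climb comes out as a barrier of 53.4 kcal/mol above the reactant. As to its height, the blind forecast of 46.0 kcal/mol for the barrier was 7.4 kcal/mol too low. The two sides compare with a reaction energy of 1.3 kcal/mol. The way back has a reverse barrier of 52.1 kcal/mol above the product.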